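Here is the drawing I work from: `FC(F)(F)CO[C@@]([NH2+:10]CCC)([C@H](Cn1c2nc(nc(Cl)c2nc1)N)NS(c1ccccc1)(=O)=O)[O-:4].[O:5]=[c:7]1cccc[nH:2]1>>n1c2c(nc(N)nc2Cl)n(c1)C[C@@H]([C@@]([OH:4])(OCC(F)(F)F)[NH:10]CCC)NS(c1ccccc1)(=O)=O.[c:7]1([n:2]cccc1)[OH:5]`. I read the neighbours of the reacting atoms. N10 carries a propyl group and a positive charge. O4 carries a negative charge. Both sit on one tetrahedral carbon, and that carbon also bears a trifluoroethoxy group. In the pyridone, H2 sits on the ring atom N2. C7 is the ring neighbour of N2, and it bears O5.

Now I list the changes. Two bonds form: O4-H2 and H10-O5. Two bonds break: N10-H10 and N2-H2. O5-C7 falls to a single bond. I commit to that list.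

As drawn, the step is a proton relay through 2-pyridone which converts a zwitterionic tetrahedral adduct into the neutral form.

What would one foresee from the structures alone? The forecaster reasoned that separated charges on atoms bound to the same carbon would be very costly. It reasoned that neutralizing them should release much energy. Such a strongly downhill step should have a low barrier. Little reorganization should be needed, since the pyridone should sit bound to both charged sites.

And the two protons? The forecaster judged O4 to be the strongest base present. It judged the ring hydrogen to be fairly acidic. The transfer of H2 should therefore be the more advanced. N2-H2 should be strongly stretched at the saddle point. N10-H10 should be only moderately stretched.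

I fix the reactant picture now. For the two bonds that break, I find N10-H10 measuring 1.05 Å at the reactant end of the path and N2-H2 at 1.05 Å at the path's reactant end.

Next I turn to the saddle point. The Wiberg bond orders were taken from GFN2-xTB. The saddle point shows an O4-H2 separation of 1.19 Å and H10-O5 at 1.28 Å and N10-H10 at 1.22 Å and N2-H2 at 1.29 Å in the transition state. The guess of 1.18 Å for N10-H10 ended up 0.04 Å too short. On the ring side, the forecast of 1.35 Å for N2-H2 lay 0.06 Å too long.

Lengths alone leave me wanting the bond orders. The forming bonds carry O4-H2 with a bond order of 0.45 and H10-O5 with a bond order of 0.38. The breaking bonds carry N10-H10 with a bond order of 0.50 and N2-H2 with a bond order of 0.42. Inside the pyridone I read O5-C7 with a bond order of 1.30.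

Now the height.

The origin of both energies and geometries is a neural network potential named OrbMol v2.

Gas-phase electronic energy is meant, measured from the minimum at the start of the path, where nothing else is named; at the reactant end the molecules form a single complex.

The climb comes out as a barrier of 5.8 kcal/mol. The blind forecast of 3.0 kcal/mol for the barrier lay 2.8 kcal/mol too low. One starting conformer underlies the barrier.

Where does the step come out? I get a -1.4 kcal/mol reaction energy, from one end of the path to the other, with the products still together as one complex. At this level, and from complex to complex, the step is less downhill than the forecaster expected. The potential imitates ωB97M-V/def2-TZVPD. The energy of the saddle point was lowered by three tenths of a kcal/mol, a shift fitted to DFT on steps of this kind.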